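`C[C:3](N)=[O:5].C[CH:9](N)[CH:2](N)[OH:4]`

In one molecule, C3 is a carbonyl carbon: it bears a methyl group, an amino group and O5. In the other, C2 bears an amino group and the hydroxyl oxygen O4, which carries H4, and the neighbouring C9 bears a methyl group and an amino group. The step as drawn is `C[C:3](N)=[O:5].C[CH:9](N)[CH:2](N)[OH:4]>>N[CH:2]=[O:4].C[C:3](N)([OH:5])[CH:9](C)N`.

Which bonds change? Reading the two sides against each other, C2-C9 breaks and O4-H4 breaks, while C9-C3 forms and H4-O5 forms. C2-O4 rises to a double bond, and C3-O5 drops to a single bond. Thus C9 passes from C2 to C3, and H4 passes from O4 to O5. At the saddle point the reacting atoms form a ring of six atoms: O4, C2, C9, C3, O5 and H4.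

Where do the geometries come from? The saddle point and the minima on both sides were optimised at B3LYP-D3(BJ)/def2-SVP, and every other level here is a single point on those geometries.

What does a change of level do to the barrier? Unless something else is named, an energy here is an electronic energy at B3LYP-D3(BJ)/def2-SVP in the gas phase, and a barrier is counted from the separated molecules. Take the dispersion term to begin with: at B3LYP-D3(BJ)/def2-SVP, in electronic energy, the D3(BJ) dispersion term lowers the barrier, counted from the separated molecules, by 7.4 kcal/mol. Now the step to a different functional and basis set: set against B3LYP-D3(BJ)/def2-SVP, M06-2X/def2-TZVP//B3LYP-D3(BJ)/def2-SVP raises the barrier, counted from the separated molecules, by 13.9 kcal/mol, both in electronic energy in the gas phase. The remaining level is one more such step: set against B3LYP-D3(BJ)/def2-SVP, ωB97M-V/def2-TZVP//B3LYP-D3(BJ)/def2-SVP raises the barrier, counted from the separated molecules, by 14.5 kcal/mol, both in electronic energy in the gas phase.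

How high, then, is the barrier at each level? In the calculation, the barrier in electronic energy above the separated molecules in the gas phase, always with the saddle point and the minima on both sides as optimised at B3LYP-D3(BJ)/def2-SVP, comes to 54.8 kcal/mol at B3LYP-D3(BJ)/def2-SVP, 62.2 kcal/mol at B3LYP/def2-SVP, 68.7 kcal/mol at M06-2X/def2-TZVP and 69.3 kcal/mol at ωB97M-V/def2-TZVP.

And what separates the two sides of the step? The calculation arrives at a reaction energy of 2.3 kcal/mol in electronic energy between the separate, relaxed molecules of the two sides at B3LYP-D3(BJ)/def2-SVP in the gas phase, and beside it stands a reaction energy of 4.0 kcal/mol in electronic energy between the separate, relaxed molecules of the two sides at B3LYP/def2-SVP//B3LYP-D3(BJ)/def2-SVP in the gas phase. The remaining two levels give a reaction energy of 2.5 kcal/mol in electronic energy between the separate, relaxed molecules of the two sides at M06-2X/def2-TZVP//B3LYP-D3(BJ)/def2-SVP in the gas phase and a reaction energy of 2.4 kcal/mol in electronic energy between the separate, relaxed molecules of the two sides at ωB97M-V/def2-TZVP//B3LYP-D3(BJ)/def2-SVP in the gas phase.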